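`Clc1cccc([N:2]=[N+:3]=[N-:6])c1.C/[CH:5]=[CH:4]\[N+](=O)[O-]`

At the reactant end of the path lie two separate molecules, with no bond between them. One is an azide: a benzene ring with a chlorine atom in the meta position to a chain of three nitrogen atoms. N2 is the nitrogen bound to the benzene ring, N3 is the central nitrogen with the formal positive charge, and N6 is the terminal nitrogen with the formal negative charge. The other is an alkene with the double bond C4-C5. C4 bears the nitro group, C5 bears the methyl group, and each of these carbons keeps one hydrogen.

The reaction as drawn is `Clc1cccc([N:2]=[N+:3]=[N-:6])c1.C/[CH:5]=[CH:4]\[N+](=O)[O-]>>C[C@@H:5]1[N:6]=[N:3][N:2](c2cccc(Cl)c2)[C@@H:4]1[N+](=O)[O-]`. As drawn, from left to right, this step is a 1,3-dipolar cycloaddition of an azide to an alkene.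

Reading the two sides against each other gives the bonds that must change. Two new bonds form, N2-C4 and N6-C5, and they close a ring of five atoms: N2, N3, N6, C5 and C4. C4-C5 drops to a single bond. N2-N3 drops to a single bond as well. In the new ring, N2 carries the chlorophenyl group, C4 keeps the nitro group and C5 keeps the methyl group.

For the energies in this account, what follows is electronic energy at B3LYP-D3(BJ)/def2-SVP in the gas phase, with each barrier counted from the complex of the two partners, wherever nothing else is named. Likewise, the bond orders are of Wiberg's kind, in the IAO basis and the charges are IAO charges.

The pairs of atoms to watch are N2 with C4 and N6 with C5. How far apart do they stand on the way up? In the calculation, 26% into the stretch of the path in which the bonds change, the electronic energy at B3LYP-D3(BJ)/def2-SVP in the gas phase stands at 16.8 kcal/mol above the complex of the two partners; N2-C4 is 2.34 Å long (bond order 0.15), N6-C5 is 2.21 Å long (0.21).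

Where does the transition state lie? The transition state is reached at 44% of the stretch of the path in which the bonds change.

How high does it stand? The climb comes out as a 20.0 kcal/mol barrier in electronic energy above the complex of the two partners at B3LYP-D3(BJ)/def2-SVP in the gas phase. Beside it stands a 23.9 kcal/mol barrier in electronic energy above the complex of the two partners at ωB97M-V/def2-TZVP//B3LYP-D3(BJ)/def2-SVP in the gas phase.

How far have the two forming bonds come at the transition state? The two forming bonds have made 38% of their change in bond order at the transition state, on average: by that measure (under 40% early, over 60% late) it is early; where it lies on the way, in per cent of the stretch, is another measure. Along the path the bonds change in one stage.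

The ring of N2, N3, N6, C5 and C4 is the thing to follow from here. What lengths and bond orders do N2-C4 and N6-C5 show near the close of the stretch in which the bonds change? The calculation has it that 97% into the stretch of the path in which the bonds change, the electronic energy at B3LYP-D3(BJ)/def2-SVP in the gas phase stands at 8.0 kcal/mol below the complex of the two partners; N2-C4 is 1.55 Å long (bond order 0.91), N6-C5 is 1.50 Å long (0.96).

The point at 97% of that stretch is not the path's end: its energy stands 14.1 kcal/mol above the minimum at the product end of the path. The step as a whole has a reaction energy of -22.1 kcal/mol in electronic energy between the minima at the two ends of the path at B3LYP-D3(BJ)/def2-SVP in the gas phase.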